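`[H]/N=[CH:1]/[CH:3](C(=C)C)[C-:2]=[NH2+:6]`

Which of C2-C1 and C3-C1 has to be made and which broken in `[H]/N=[CH:1]/[CH:3](C(=C)C)[C-:2]=[NH2+:6]>>[H]/N=[CH:1]/[C:2]([NH2:6])=[CH:3]/C(=C)C`? The class of this step gathers steps that start from one molecule, drawn from a public data set and recomputed alike, in each of which, as here, a carbon-carbon bond forms, a carbon-carbon bond breaks, a carbon-carbon single bond becomes a double bond and a carbon-nitrogen double bond becomes a single bond. Of a structure only the changing bonds, and which of them have an atom in common, decide on membership; 10 non-hydrogen atoms is the largest member's size.

What is the reactant? It is one open-chain molecule. C3 is a saturated carbon bearing one hydrogen and three carbon neighbours: C1, C2 and the central carbon of an isopropenyl group. C1 is the carbon of an imine group; it bears one hydrogen and a double bond to a nitrogen that carries a hydrogen of its own. C2 bears no hydrogen; drawn with a formal negative charge, it is double-bonded to N6, which bears two hydrogens and a formal positive charge.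

Which atom changes its neighbour? C2-C1 forms and C3-C1 breaks: C1, with its imine group, passes from C3 to C2. C2-N6 drops to a single bond, and C2-C3 rises to a double bond. At the saddle point C1, C2 and C3 form a ring of three atoms, and N6 lies outside it.

What is new in the product? The formal charges are gone: the molecule is neutral, C2 bears C1, an amino group on N6 and the double bond to C3, and C3 bears one hydrogen and the isopropenyl group.

Gas phase, electronic energies, barriers from the minimum at the reactant end of the path; the geometries come from B3LYP-D3(BJ)/def2-SVP. At B3LYP-D3(BJ)/def2-SVP this step's barrier is 28.1 kcal/mol, at ωB97M-V/def2-TZVP 31.0 kcal/mol: a move by +2.9 kcal/mol. The 137 steps of its class computed alike show +3.5 kcal/mol in the median for that change, eight of ten between +1.8 kcal/mol and +5.4 kcal/mol: this step lies inside that span. The barrier at ωB97M-V/def2-TZVP of a next step computed alike is estimated by its barrier at B3LYP-D3(BJ)/def2-SVP with the class's median added, give or take 1.9 kcal/mol: the sum lay that near in eight of ten or more of the steps counted. Left as it stands, this step's 28.1 kcal/mol at B3LYP-D3(BJ)/def2-SVP lies 2.9 kcal/mol from its barrier at ωB97M-V/def2-TZVP; once the median is added the distance is 0.6 kcal/mol (the sum: 31.6 kcal/mol): within the allowance. The 137 steps counted include this step.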